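A: The bonds to make, in `c1cc2oc(=O)n(C[C:2]#[CH:1])c2cc1Cl.C1CCC([N:6]=[N+:8]=[N-:3])CC1>>[n:6]1([n:8][n:3][c:2]([cH:1]1)Cn1c2cc(ccc2oc1=O)Cl)C1CCCCC1`, are C1-N6 and C2-N3.

B: And the bonds to break?

A: Nothing comes apart in the drawing. In the reactants, C1 and C2 share a triple bond, and N6, N8 and N3 form the azide chain. In the product, these atoms stay joined. The new ring there has five members. As drawn, the step is a cycloaddition of an azide to a terminal alkyne that gives the 1,4-triazole.

B: What sits on the reacting atoms?

A: C1 carries a hydrogen. C2 carries a methylene group tied to the ring nitrogen of the substrate. N6 carries the cyclohexyl ring, N8 is the central nitrogen of the azide, and N3 is its terminal one.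

B: So the two ends of each partner differ. Are the two new bonds equally long at the saddle point?

A: C1-N6 at the saddle point, 2.08 Å, is shorter than C2-N3, 2.17 Å.

B: And those two bonds on the product side?

A: There we find a C1-N6 length of 1.35 Å at the end of the path, with C2-N3 of length 1.36 Å at the product end of the path.

B: How far have the bonds changed at the saddle point?

A: In this text, Wiberg bond orders and charges are from GFN2-xTB. The new bonds show a bond order of 0.30 for C1-N6 at the saddle point and a bond order of 0.27 for C2-N3.

B: And the bonds inside each partner?

A: The triple bond of the substrate shows a bond order of 2.56 for C1-C2. The azide chain shows a bond order of 1.47 for N6-N8, beside a bond order of 2.09 for N8-N3.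

B: How high is the step, then?

A: The origin of the coordinates and energies is OrbMol v2 (a neural network potential). The potential was trained to match ωB97M-V/def2-TZVPD. A small network taught on like steps at the potential's target DFT level corrected both geometries and energies. The scale is gas-phase electronic energy, from the separated molecules. This step has an activation barrier of 17.7 kcal/mol. The barrier is that of a single starting conformer.

B: And how do the two sides compare?

A: The calculation places them at an energy change of -75.6 kcal/mol between the separate, relaxed molecules of both sides.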